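`Cl[c:8]1o[cH:4][cH:7][cH:1]1.C1COC([CH:3]=[O:9])O1`

What changes in this cycloaddition when the group on C3 is a 1,3-dioxolan-2-yl group in place of a 2-chlorophenyl group?

Let us start with that single change: the group on C3, and nothing else. With the 1,3-dioxolan-2-yl group the reaction is `Cl[c:8]1o[cH:4][cH:7][cH:1]1.C1COC([CH:3]=[O:9])O1>>Cl[C@@:8]12O[C@@H:4]([CH:7]=[CH:1]1)[C@@H:3](C1OCCO1)[O:9]2`, and with the 2-chlorophenyl group it is `Cl[c:8]1o[cH:4][cH:7][cH:1]1.Clc1ccccc1[CH:3]=[O:9]>>Clc1ccccc1[C@@H:3]1[C@H:4]2O[C@:8](Cl)([CH:1]=[CH:7]2)[O:9]1`.

Read the drawing atom by atom. The furan `Cl[c:8]1[cH:1][cH:7][cH:4]o1` is the same in both, with chlorine on C8 and hydrogen on C4, the two ring carbons joined to the ring oxygen. The aldehyde partner carries C3, double-bonded to O9. Two bonds form: C4-C3 on one side and C8-O9 on the other. C3-O9 drops to a single bond, C4-C7 and C1-C8 drop to single bonds, and C7-C1 rises to a double bond. The exchanged group sits directly on C3, an atom that gains a bond, and C3 is joined to O9, the atom that gains the other new bond.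

Several things are open. How high is the barrier with each group? How long is each new bond at the transition state? And where does each reaction end?

Take the barrier, and note the convention: energies are given in electronic energy at ωB97M-V/def2-TZVP//B3LYP-D3(BJ)/def2-SVP in the gas phase and a barrier is counted from the separated molecules, unless something else is named. In the calculation, from the 2-chlorophenyl member to the 1,3-dioxolan-2-yl member the barrier in electronic energy above the separated molecules at ωB97M-V/def2-TZVP//B3LYP-D3(BJ)/def2-SVP in the gas phase goes down by 3.7 kcal/mol, from 21.3 kcal/mol to 17.6 kcal/mol.

Now look at each transition state, one bond at a time. The exchanged group stands on C3. The bond to ask about next is C4-C3, the new bond at that atom. C4-C3 at the transition state of the 1,3-dioxolan-2-yl member, 1.80 Å, is shorter than that bond at the transition state of the 2-chlorophenyl member, 1.87 Å. Then comes C8-O9, the new bond at the chlorine-bearing carbon. C8-O9 at the transition state of the 2-chlorophenyl member, 1.98 Å, is shorter than that bond at the transition state of the 1,3-dioxolan-2-yl member, 2.10 Å.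

How far have these bonds come? Here bond orders are Wiberg bond orders in the IAO basis, at B3LYP-D3(BJ)/def2-SVP. In the optimised structures, the mean share of their change in bond order that the two forming bonds have made at the transition state of the 2-chlorophenyl member, 52%, and that at the transition state of the 1,3-dioxolan-2-yl member, 50%, are about the same. Which of the new bonds has come further in each? C4-C3 is further along than C8-O9 at the transition state of the 2-chlorophenyl member, and at the transition state of the 1,3-dioxolan-2-yl member, C4-C3 is further along than C8-O9. How evenly do the bonds change? The synchronicity at the transition state of the 2-chlorophenyl member, 0.78, is larger than that at the transition state of the 1,3-dioxolan-2-yl member, 0.66. Along the path, the transition state is central in both members.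

Where does each reaction end? The reaction energy in electronic energy between the separate, relaxed molecules of the two sides at ωB97M-V/def2-TZVP//B3LYP-D3(BJ)/def2-SVP in the gas phase for the 1,3-dioxolan-2-yl member, -4.7 kcal/mol, is lower than that for the 2-chlorophenyl member, -1.1 kcal/mol.

Now one plain question: does the barrier go along with the C4-C3 distance at the transition state?

In this pair the lower barrier in electronic energy above the separated molecules at ωB97M-V/def2-TZVP//B3LYP-D3(BJ)/def2-SVP in the gas phase goes with the shorter C4-C3 distance at the transition state.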